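`COc1cccc([C@H:2]([CH2:7][CH:5]=[CH2:6])[CH:1]=[CH2:8])c1`

Look at C2 in the drawing: `COc1cccc([C@H:2]([CH2:7][CH:5]=[CH2:6])[CH:1]=[CH2:8])c1>>COc1cccc(/[CH:2]=[CH:1]/[CH2:8][CH2:6][CH:5]=[CH2:7])c1`. C2 carries a hydrogen and a benzene ring, and that ring has a methoxy group in the meta position. Next to C2 sit two arms. C1 is a vinyl arm, doubly bonded to the methylene end C8. C7 is a methylene joined to C5, and C5 is doubly bonded to the methylene end C6.

The step drawn here, read from left to right, is a Cope rearrangement.

What has to change? C6-C8 forms and C7-C2 breaks. C5-C7 rises to a double bond and C2-C1 rises to a double bond. C6-C5 drops to a single bond and C1-C8 drops to a single bond.

What can you foresee from these structures alone? The forecaster reasoned that the new double bond at C2 would be conjugated with the ring, and that part of this conjugation should already help at the transition state. The forecaster judged that the meta methoxy group should have a minor effect. The barrier should therefore lie somewhat below that of plain hydrocarbon cases. The forecaster argued that the ring on C2 would weaken C7-C2, so C7-C2 should change before C6-C8. The transition state should be central. The path should run in one stage through a single transition state.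

Now to the calculation. Unless the sentence names something else, read every energy as electronic energy at B3LYP-D3(BJ)/def2-SVP in the gas phase and every barrier as measured from the minimum at the reactant end of the path. The bond orders are of Wiberg's kind, in the IAO basis. The calculation places the reacting atoms in a ring of six atoms at the transition state, in the chair form. Keep your eye on C6-C8 and C7-C2 as you walk from the reactant end.

Where does the transition state lie? The transition state is reached at 49% of the stretch of the path in which the bonds change. Look at C6-C8 and C7-C2 there: at 49% of the stretch of the path in which the bonds change, the electronic energy at B3LYP-D3(BJ)/def2-SVP in the gas phase is 27.5 kcal/mol above the minimum at the reactant end of the path, with C6-C8 at 2.20 Å (bond order 0.39), C7-C2 at 2.12 Å (0.44). Turning to its position, the blind forecast that the transition state would be central holds: at the transition state the two forming and breaking bonds stand, on average, at 47% of their change in bond order; under 40% counts as early and over 60% as late, so it is central; the per cent of the stretch measures something else, the place on the way.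

How high is this climb? The calculation gives a barrier that comes to 34.9 kcal/mol above the minimum at the reactant end of the path, in electronic energy at ωB97M-V/def2-TZVP//B3LYP-D3(BJ)/def2-SVP in the gas phase. Beside it stands a barrier that comes to 27.5 kcal/mol above the minimum at the reactant end of the path, in electronic energy at B3LYP-D3(BJ)/def2-SVP in the gas phase. The blind forecast of 31.0 kcal/mol for the barrier in electronic energy above the minimum at the reactant end of the path at B3LYP-D3(BJ)/def2-SVP in the gas phase was 3.5 kcal/mol too high.

Do C6-C8 and C7-C2 change together or one after the other? The blind forecast that C7-C2 would change before C6-C8 along the path has the numbers leaning in its favour: the bond orders put C7-C2 ahead, though the lead is not wide enough on every measure for a firm call.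

Past the summit, take C6-C8 and C7-C2 once more: at 74% of the stretch of the path in which the bonds change, the electronic energy at B3LYP-D3(BJ)/def2-SVP in the gas phase is 19.1 kcal/mol above the minimum at the reactant end of the path, with C6-C8 at 1.90 Å (bond order 0.75), C7-C2 at 2.35 Å (0.16). The path goes on beyond the point at 74% of that stretch: the energy there is still 24.9 kcal/mol above the minimum at the product end of the path. The step has a reaction energy of -5.8 kcal/mol between the minima at the two ends of the path, in electronic energy at B3LYP-D3(BJ)/def2-SVP in the gas phase.

And how many stages does the path have? The blind forecast that the path would run in one stage holds: along the path the bonds change in one stage.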